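`N#CC/[CH:3]=[S+:5]/[O-:7].CC(=O)[C:1]#[CH:9]`

On C3 of `N#CC/[CH:3]=[S+:5]/[O-:7]` sit one hydrogen and a cyanomethyl group, with a methylene carbon standing between C3 and the cyano group. As drawn, that group lies trans to O7 across the carbon-sulfur double bond. S5 and O7 carry no further group, and they bear formal charges, plus on S5 and minus on O7. The other molecule, `CC(=O)[C:1]#[CH:9]`, is a methyl ketone with a terminal triple bond. C1 carries the acetyl group, whose methyl group sits on the carbonyl carbon next to C1, and C9, the terminal carbon, carries one hydrogen.

The reaction uses three atoms of the one molecule, C3, S5 and O7, and two of the other, C1 and C9. Two bonds form: C3-C9 forms between the cyanomethyl-bearing carbon and the terminal carbon, and O7-C1 forms between the oxygen and the acetyl-bearing carbon. C3-S5 drops to a single bond, and C9-C1 drops from a triple to a double bond.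

The product, `CC(=O)[C:1]1=[CH:9][C@@H:3](CC#N)[S:5][O:7]1`, is a five-membered ring of three carbon atoms, one sulfur and one oxygen. Read round the ring, the atoms run C1, C9, C3, S5, O7 and back to C1, and the formal charges on S5 and O7 are gone. The acetyl group stays on C1, which is now a ring carbon bonded to O7. C9 keeps its hydrogen and is the other carbon of the ring's double bond. The cyanomethyl group and the hydrogen stay on C3, which is now a stereocentre bonded to S5 and C9. The cyano group and the carbonyl group of the acetyl unit appear in the product as they stand in the starting molecules.

A card of this reaction's class is counted over 44 reactions that we have computed ourselves, each with a path that joins its two ends; each is, as drawn, a 1,3-dipolar cycloaddition of a sulfine (a thiocarbonyl oxide) to an alkyne; all of them are computed here along the path that bonds the substituted carbon of the alkyne to the oxygen end of the dipole, and vary in the group trans to the oxygen on the thiocarbonyl S-oxide's hydrogen-bearing carbon and in the group on the triple bond. Energies are electronic energies at ωB97M-V/def2-TZVP//B3LYP-D3(BJ)/def2-SVP in the gas phase; a barrier counts from the separated molecules. The card's median barrier is 17.9 kcal/mol, and eight of ten of its barriers lie between 15.9 kcal/mol and 20.4 kcal/mol. Tried on its own members, each left out in turn, the median of the others misses the calculated barrier by 1.3 kcal/mol on the mean; 75% of these estimates lie within two kcal/mol. For this reaction the estimate, the median of the other members, is 18.0 kcal/mol. Its calculated barrier is 16.7 kcal/mol. That lies inside the span of the card's middle eight tenths. The estimate missed by 1.3 kcal/mol, too high; that is about as large as the card's mean error of 1.3 kcal/mol. At the saddle point, C3-C9: between 2.06 Å and 2.24 Å in eight of ten of the card's reactions, 2.09 Å by the card's estimate, 2.10 Å in the calculation; O7-C1: between 2.13 Å and 2.42 Å in eight of ten of the card's reactions, 2.35 Å by the card's estimate, 2.37 Å in the calculation. Judged by how far the bond changes have come, the transition state is early.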